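`F/[CH:4]=[CH:8]/[O:2][CH2:1][C:5]#[CH:6]>>F[C@@H:4]([CH:6]=[C:5]=[CH2:1])[CH:8]=[O:2]`

`COc1ccc(/[CH:4]=[CH:8]/[O:2][CH2:1][C:5]#[CH:6])cc1>>COc1ccc([C@H:4]([CH:6]=[C:5]=[CH2:1])[CH:8]=[O:2])cc1`

Each of the two reactions drawn here, read from left to right, is a propargyl Claisen-type [3,3]-sigmatropic rearrangement to an allene.

The fluoro member and the 4-methoxyphenyl member share one reacting skeleton: the ether oxygen O2 links the vinyl carbon C8, double-bonded to C4, to the methylene carbon C1, and C1 carries the alkyne carbons C5 and C6, with C6 at the terminal position. Each reactant is a propargyl vinyl ether. In both reactions, C4-C6 forms, joining the vinyl end to the alkyne end, and O2-C1 breaks. At the transition state, the reacting atoms C4, C8, O2, C1, C5 and C6 form a ring of six atoms. C8-O2 rises to a double bond and C4-C8 drops to a single bond. C1-C5 rises to a double bond, and C5-C6 drops from a triple to a double bond. The one group that is changed stands on C4, an atom that gains a bond: the fluoro member has a fluorine atom there, and the 4-methoxyphenyl member has a benzene ring attached through one ring carbon, with a methoxy group on the opposite ring carbon. Each product is an aldehyde with C8 as the carbonyl carbon and O2 as its oxygen. Its C4 is a stereocentre bearing hydrogen, the changed group, C8 and C6, and C6, C5 and C1 make up the allene.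

The geometries come from B3LYP-D3(BJ)/def2-SVP for both levels; a barrier means, for both members, the height above the reactant at its lowest located minimum; the numbers compared are electronic energies in the gas phase; a gap is called only where it is larger than 1.0 kcal/mol. At B3LYP-D3(BJ)/def2-SVP one finds a barrier of 24.1 kcal/mol for the fluoro member and of 26.2 kcal/mol for the 4-methoxyphenyl member: the fluoro member has the lower one, by 2.1 kcal/mol. At B3LYP-D3(BJ)/def2-TZVP the calculation gives 23.0 kcal/mol for the fluoro member and 24.6 kcal/mol for the 4-methoxyphenyl member; the fluoro member's is the lower by 1.6 kcal/mol. With the change of level the fluoro member's barrier moves by -1.1 kcal/mol and the 4-methoxyphenyl member's by -1.6 kcal/mol; the 4-methoxyphenyl member's barrier less the fluoro member's makes a gap of +2.1 kcal/mol before the change and of +1.6 kcal/mol after, a move of 0.5 kcal/mol. For the 79 pairs counted in this class, which 54 reactions make up, by size, the median move is 1.2 kcal/mol for a barrier and 0.3 kcal/mol for a gap, and eight gaps of ten move by 0.4 kcal/mol or less; the order that is called at B3LYP-D3(BJ)/def2-SVP, in 64 pairs, stands at B3LYP-D3(BJ)/def2-TZVP in 64, is turned round in none and is too close to call in none; this pair is among those counted. Where a further pair of the class comes in, the gap at B3LYP-D3(BJ)/def2-TZVP is estimated as the gap at B3LYP-D3(BJ)/def2-SVP, plus or minus 0.4 kcal/mol in eight cases of ten; a single barrier is another matter: its median move, 1.2 kcal/mol, is at least twice the gap's, 0.3 kcal/mol; these numbers are on the change of level alone, not on how true either level is. The gap of this pair moves by 0.5 kcal/mol, which lies beyond the 0.4 kcal/mol of eight in ten; the pair's order holds: the fluoro member has the lower barrier at B3LYP-D3(BJ)/def2-SVP and at B3LYP-D3(BJ)/def2-TZVP.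

How often such an estimate holds was counted on some computed cases of the class; for further cases it may hold less often.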